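As drawn, the two reactants carry their reacting atoms next to quite different groups. Partner A is `CC[CH:2]=[N+:4]=[N-:6]`, which bears C2, N4 and N6, and partner B is `C/[CH:9]=[CH:7]/C=O`, which bears C7 and C9. In `CC[CH:2]=[N+:4]=[N-:6]` an ethyl group sits on C2, and the chain from C2 through N4 to N6 bears a formal positive charge on N4 and a formal negative charge on N6. In `C/[CH:9]=[CH:7]/C=O` a methyl group sits on C9 and the aldehyde group on C7. The product `CC[C@@H:2]1[N:4]=[N:6][C@@H:7](C=O)[C@@H:9]1C` contains a ring of five atoms. To reach it, C2-C9 forms and N6-C7 forms, while C2-N4 drops to a single bond and C9-C7 drops to a single bond.

Several things remain open when only the drawings are in hand. Do the two new bonds close in a single event? Which of them has come further at the saddle point? Which partner hands electrons to the other?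

On the course of the path, the path runs in one stage, and along the path C2-C9 changes before N6-C7. The reacting atoms form a ring of five atoms at the saddle point, with the aldehyde carbonyl group s-cis to the reacting C9-C7 double bond, and the optimised structure has 2.14 Å for C2-C9 and 2.51 Å for N6-C7 at the transition state. For comparison, the finished ring shows a C2-C9 distance of 1.55 Å at the product end of the path and an N6-C7 distance of 1.51 Å.

How far has each bond come? In what follows, by bond order is meant the Wiberg bond order in the IAO basis, by charge the IAO charge, at B3LYP-D3(BJ)/def2-SVP. On that scale C2-C9 has made 40% of its change in bond order at the transition state, whereas N6-C7 has made 20% of its change in bond order. As for the location of the saddle point between the two ends, this is an early transition state.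

The direction of electron flow can be asked of the frontier orbitals and of the charges. In the calculation, the gap from the HOMO of partner A to the LUMO of partner B at B3LYP-D3(BJ)/def2-SVP, 3.9 eV, is smaller than the gap from the HOMO of partner B to the LUMO of partner A at B3LYP-D3(BJ)/def2-SVP, 5.7 eV. The charges then show that partner A has given up 0.20 e of charge at the transition state.

What remains is the height of the climb and the place where the step ends. For the energies, what follows is free energy (low modes after Grimme, 1 M) at ωB97M-V/def2-TZVP on geometries from B3LYP-D3(BJ)/def2-SVP in the gas phase wherever nothing else is named, with each barrier counted from the separated molecules. The cycloaddition is computed to have a barrier of 22.8 kcal/mol in free energy (low modes after Grimme, 1 M) above the separated molecules at ωB97M-V/def2-TZVP//B3LYP-D3(BJ)/def2-SVP in the gas phase. What is shown is one path in one medium, and the ring closure ends with a reaction energy in free energy (low modes after Grimme, 1 M) between the separate, relaxed molecules of the two sides at ωB97M-V/def2-TZVP//B3LYP-D3(BJ)/def2-SVP in the gas phase that comes to -18.3 kcal/mol.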